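The bonds that have to be broken in `CO[C:4]1=[C:9](C=O)[CH2:3][S:8](=O)(=O)[CH2:1]1>>CO[C:4]([C:9](C=O)=[CH2:3])=[CH2:1].O=[S:8]=O` are C3-S8 and C1-S8, and no pair of atoms that is unbonded on the left is joined on the right. As drawn, from left to right, this step is a cheletropic loss of sulfur dioxide from a 3-sulfolene to a diene. The reactant `CO[C:4]1=[C:9](C=O)[CH2:3][S:8](=O)(=O)[CH2:1]1` is a five-membered ring of four carbon atoms and one sulfur atom, S8, which carries two oxygen atoms, each joined to it by a double bond. S8 is bonded to the methylene carbons C1 and C3. C1 is joined to C4, C3 is joined to C9, and a double bond links C4 and C9. C4 carries a methoxy group and C9 a formyl group; neither of these two carbons bears a hydrogen atom. S8 leaves with both of its oxygen atoms as `O=S=O`. As drawn, C3-C9 rises to a double bond, C4-C1 rises to a double bond as well, and C9-C4 drops to a single bond. In the diene `[CH2:3]=[C:9](C=O)[C:4](=[CH2:1])OC`, C1 and C3 are the two terminal carbons, each with two hydrogen atoms. Nothing was optimised in a solvent model: the gas-phase geometries are kept, and the energy in such a model is computed on them as they are; barriers are told in electronic energy, at B3LYP-D3(BJ)/def2-SVP; every barrier is taken from the reactant at its lowest located minimum. This step has a barrier of 19.8 kcal/mol in the gas phase and one of 21.0 kcal/mol in a conductor-like polarizable continuum model of toluene, and the shift is +1.2 kcal/mol. Taking the 494 counted steps of the class together, the shifts centre on a median of +0.7 kcal/mol, with eight of ten inside +0.1 kcal/mol to +1.2 kcal/mol; this step is one of the counted; it lies at the upper edge of that span. As for a further step of this class, add 0.7 kcal/mol to the value in the gas phase, and the result estimates that step's barrier in the conductor-like model of toluene; the margin that goes with the estimate is 0.6 kcal/mol (so far does the span reach from its median); that margin is on the change of medium alone; with 0.6 kcal/mol of margin on 0.7 kcal/mol, eight cases of ten share the sign of the shift, while its size runs from +0.1 kcal/mol to +1.2 kcal/mol. Taking this step as the case, 19.8 kcal/mol plus 0.7 kcal/mol is 20.5 kcal/mol, while the conductor-like model of toluene gives 21.0 kcal/mol, and that leaves 0.5 kcal/mol, inside the margin; the barrier in the gas phase, left as it is, lies 1.2 kcal/mol from the value computed in the conductor-like model of toluene. On the same geometries the more reliable ωB97M-V/def2-TZVP gives this step a gas-phase barrier of 33.6 kcal/mol.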